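Let us put the structure on the board and begin where the forecaster began. Seeing `c1cc(/[CH:2]=[CH:8]/[CH2:1][O:4][CH:5]=[CH2:9])ccn1`, the forecaster thought of a shift in which two three-atom fragments trade partners. That much we can read off the drawing ourselves. C9 is the free end of the vinyl group on O4, and C2 is the alkene carbon that carries the pyridyl ring. C9-C2 forms. O4-C1 breaks. In the drawn product `c1cc([C@H:2]([CH2:9][CH:5]=[O:4])[CH:8]=[CH2:1])ccn1` we find an aldehyde at C5 and a terminal alkene at C1. The reacting atoms C1, C8, C2, C9, C5 and O4 close a ring of six atoms at the transition state, and the shape asked about is the boat.

Now the forecaster's reasoning, kept short. The forecaster reasoned that a boat arrangement would cost extra energy over a chair, so the barrier should sit above what a chair would need. It reasoned further that the pyridyl ring is conjugated with the alkene in the reactant, and that some of this conjugation would have to be given up as C2 takes on its new bond. The forecaster argued that whatever character develops at C2 could spread into the ring, which should favour an open geometry. The ether bond was expected to be stretched already while the new carbon-carbon bond would still be long. The forecaster thought that O4 would draw electron density toward itself as the ether bond weakens. Overall progress along the path was expected to be central.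

So we turn to the calculation, and we start with the geometry of the saddle point. The optimised structure has a single imaginary frequency of 377i cm-1, which is what we ask of a saddle point. We look at the new carbon-carbon contact and find C9-C2 measuring 2.45 Å at the transition state. The forecast of 2.40 Å for C9-C2 came out 0.05 Å too short, which counts as a hit. For orientation, the same pair of atoms ends as C9-C2 measuring 1.55 Å at the product end of the path.

Next the ether bond. It starts as O4-C1 measuring 1.42 Å at the reactant end of the path, and the saddle point shows O4-C1 measuring 2.04 Å at the transition state. On this distance, the forecast of 1.90 Å for O4-C1 came out 0.14 Å too short, which counts as a hit.

How far have the two bonds come in electronic terms? A word on definitions: by bond order is meant the Wiberg bond order in the IAO basis, by charge the IAO charge, at B3LYP-D3(BJ)/def2-SVP. With that settled, we write down a C9-C2 bond order of 0.27 at the transition state and an O4-C1 bond order of 0.34. In terms of progress, C9-C2 has made 28% of its change in bond order, and O4-C1 has made 64% of its change in bond order. For the pair, on average the two forming and breaking bonds stand at 46% of their change in bond order. As to where the saddle point lies on the path, the blind forecast that the transition state would be central holds: the transition state is central.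

The four remaining bonds of the ring we can note side by side on the board: a C5-O4 bond order of 1.45 at the transition state, a C1-C8 bond order of 1.46 and a C9-C5 bond order of 1.50. The list closes with a C8-C2 bond order of 1.44.

That leaves the energies, and we fix the convention once: unless something else is named, an energy here is a free energy (harmonic, 1 M) at ωB97M-V/def2-TZVP on geometries from B3LYP-D3(BJ)/def2-SVP in the gas phase, and a barrier is counted from the reactant at its lowest located minimum. For the two sides of the equation the computed result is a reaction energy in free energy (harmonic, 1 M) between the separate, relaxed molecules of the two sides at ωB97M-V/def2-TZVP//B3LYP-D3(BJ)/def2-SVP in the gas phase that comes to -14.1 kcal/mol. How high is the climb through this boat? We arrive at a 37.5 kcal/mol barrier in free energy (harmonic, 1 M) above the reactant at its lowest located minimum at ωB97M-V/def2-TZVP//B3LYP-D3(BJ)/def2-SVP in the gas phase. The blind forecast of 33.0 kcal/mol for the barrier in free energy (harmonic, 1 M) above the reactant at its lowest located minimum at ωB97M-V/def2-TZVP//B3LYP-D3(BJ)/def2-SVP in the gas phase came out 4.5 kcal/mol too low.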